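`Cl[C:6]#[N+:7][N-:8]c1ccccc1.FC(F)(F)OC[C:9]#[CH:2]`

Chlorine sits on C6 and a phenyl ring on N8 in `Cl[C:6]#[N+:7][N-:8]c1ccccc1`, with N7 between them: C6 is triply bonded to N7, N7 carries a formal positive charge and N8 a formal negative charge. In `FC(F)(F)OC[C:9]#[CH:2]`, C9 and C2 share a triple bond; C2 carries one hydrogen, and C9 carries a methylene group whose oxygen bears a trifluoromethyl group. Drawn in full, the step is `Cl[C:6]#[N+:7][N-:8]c1ccccc1.FC(F)(F)OC[C:9]#[CH:2]>>FC(F)(F)OC[c:9]1[c:6](Cl)[n:7][n:8](-c2ccccc2)[cH:2]1`. The step drawn here, read from left to right, is a 1,3-dipolar cycloaddition of a nitrile imine to an alkyne.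

The molecule on the right, `FC(F)(F)OC[c:9]1[c:6](Cl)[n:7][n:8](-c2ccccc2)[cH:2]1`, is a single neutral five-membered ring of three carbons and two nitrogens, running N8, N7, C6, C9, C2 and closing back on N8, with no formal charge on any atom. Two bonds are new on the product side. C6-C9 forms between the carbon bearing chlorine and the alkyne carbon bearing the methylene group. N8-C2 forms between the nitrogen bearing the phenyl ring and the alkyne carbon bearing hydrogen. No bond is gone from the drawing: C6-N7 and C9-C2, triple on the left, stand as ring bonds on the right, beside N7-N8. The orientation as drawn places the chlorine and the methylene group on adjacent ring carbons, and the phenyl ring on the nitrogen adjacent to the ring carbon that carries hydrogen.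

Only the level of the energy changes: the geometries are those of B3LYP-D3(BJ)/def2-SVP; by reaction energy is meant the difference between the separate, relaxed molecules of the two sides; electronic energies in the gas phase are used throughout. This step's reaction energy is -116.4 kcal/mol at B3LYP-D3(BJ)/def2-SVP and -107.8 kcal/mol at B3LYP-D3(BJ)/def2-TZVP: the reaction energy shifts by +8.6 kcal/mol. Over 384 counted steps of this class, the shift has its median at +8.7 kcal/mol; +7.9 kcal/mol to +10.2 kcal/mol holds eight of ten; this step, one of those counted, lies inside that span. For a further step of this class, add 8.7 kcal/mol to its reaction energy at B3LYP-D3(BJ)/def2-SVP to estimate the one at B3LYP-D3(BJ)/def2-TZVP, allowing 1.5 kcal/mol (how far the span above reaches from its median); what the margin covers is the shift's spread among the counted steps, not the error of either level. For this step the rule yields -116.4 kcal/mol plus 8.7 kcal/mol, that is -107.7 kcal/mol; at B3LYP-D3(BJ)/def2-TZVP the calculation gives -107.8 kcal/mol, 0.1 kcal/mol away, inside the margin.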